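In `C[Si:2](C)(C)[CH2:3][C:8](=[O:4])c1ccccc1Cl` the silicon atom Si2 carries three methyl groups and is bonded to the methylene carbon C3. C3 is in turn bonded to C8, a carbonyl carbon whose oxygen is O4 and whose other substituent is an ortho-chlorophenyl ring. The chlorine is on the ring carbon next to the one bonded to C8. The reaction as drawn is `C[Si:2](C)(C)[CH2:3][C:8](c1ccccc1Cl)=[O:4]>>C[Si:2](C)(C)[O:4][C:8](c1ccccc1Cl)=[CH2:3]`.

The step drawn here, read from left to right, is a 1,3-shift of a silyl group from carbon to oxygen.

As drawn, Si2-O4 forms and Si2-C3 breaks, while C3-C8 rises to a double bond and C8-O4 drops to a single bond. The methyl groups stay on Si2 and the ring stays on C8.

What might one expect from these structures alone? The forecaster reasoned that silicon would tolerate hypervalency well. It reasoned that O4 could therefore start to bond to Si2 before Si2-C3 was seriously stretched. The forecaster expected Si2-O4 to change earlier than Si2-C3. The forecaster argued that the silicon-oxygen bond would be much stronger than the silicon-carbon bond, and that this would pull the transition state toward the middle of the path. It expected a single stage through one transition state. The forecaster reasoned that the need to break Si2-C3 in the same motion would make itself felt in the barrier.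

Throughout what comes next, barriers are counted from the minimum at the reactant end of the path; unless something else is named they are given in electronic energy, in the gas phase, at B3LYP-D3(BJ)/def2-SVP. Likewise, by bond order is meant the Wiberg bond order in the IAO basis, by charge the IAO charge.

For Si2 and its distances to O4 and C3, 3% into the stretch of the path in which the bonds change, the electronic energy at B3LYP-D3(BJ)/def2-SVP in the gas phase stands at 14.8 kcal/mol above the minimum at the reactant end of the path; Si2-O4 is 2.46 Å long (bond order 0.08), Si2-C3 is 1.96 Å long (0.78).

Where does the transition state lie? The transition state lies at 53% of the stretch of the path in which the bonds change. For the same two contacts at that point, 53% into the stretch of the path in which the bonds change, the electronic energy at B3LYP-D3(BJ)/def2-SVP in the gas phase stands at 33.7 kcal/mol above the minimum at the reactant end of the path; Si2-O4 is 1.97 Å long (bond order 0.41), Si2-C3 is 2.29 Å long (0.36). As for the position along the path, the blind forecast that the transition state would be central holds: judged by how far the bond changes have come at the transition state, 54% on average (under 40% early, over 60% late), the transition state is central; the per cent of the stretch says where it lies on the way, which is another measure.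

Do the two bonds change together or one after the other? At the transition state, Si2-C3 and Si2-O4 are about equally far along. Si2-O4 is half changed at 51% of the stretch of the path in which the bonds change, and Si2-C3 is half changed at 50% of that stretch. On the sequence, the blind forecast that Si2-O4 would change before Si2-C3 along the path stays open: the calculation does not settle it. The forecast that the path would run in one stage holds: along the path the bonds change in one stage.

How high is the barrier? The calculation yields a barrier in electronic energy above the minimum at the reactant end of the path at ωB97M-V/def2-TZVP//B3LYP-D3(BJ)/def2-SVP in the gas phase that comes to 29.8 kcal/mol. The path's own energies show a barrier in electronic energy above the minimum at the reactant end of the path at B3LYP-D3(BJ)/def2-SVP in the gas phase that comes to 33.7 kcal/mol. The blind forecast of 30.0 kcal/mol for the barrier in electronic energy above the minimum at the reactant end of the path at B3LYP-D3(BJ)/def2-SVP in the gas phase lies 3.7 kcal/mol under the calculated value.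

The point at 53% of the stretch of the path in which the bonds change is not the path's end: its energy stands 40.2 kcal/mol above the minimum at the product end of the path. The calculation gives a -6.5 kcal/mol reaction energy in electronic energy between the minima at the two ends of the path at B3LYP-D3(BJ)/def2-SVP in the gas phase.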